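`CC(=O)[N:1]1[CH:4]=[C:5](CC(C)C)[CH2:8]1`

Keep this straight for later. The one bond that has to break is N1-C8, in this step: `CC(=O)[N:1]1[CH:4]=[C:5](CC(C)C)[CH2:8]1>>CC(=O)/[N:1]=[CH:4]/[C:5](CC(C)C)=[CH2:8]`. No bond forms between two atoms that were apart. N1-C4 rises to a double bond, C5-C8 rises to a double bond, and C4-C5 drops to a single bond. The four-membered ring opens to an open chain. The acetyl group stays on N1, and the isobutyl group stays on C5. The step drawn here, read from left to right, is a ring opening of N-acyl-2-azetines to N-acyl-1-azadienes.

Three things are open. How high is the saddle point between these two ends? Which of several correct numbers do I write down when someone asks for the barrier? And from which minimum does the count start?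

What follows is electronic energy at ωB97M-V/def2-TZVP on geometries from B3LYP-D3(BJ)/def2-SVP in the gas phase, with each barrier counted from the reactant at its lowest located minimum, wherever nothing else is named. Bare electronic energy comes first, and for this ring opening the calculation gives a barrier of 37.3 kcal/mol in electronic energy above the reactant at its lowest located minimum at ωB97M-V/def2-TZVP//B3LYP-D3(BJ)/def2-SVP in the gas phase.

Now I go through the kinds of energy one at a time. Zero-point energy is the next term, and with it the step has a barrier of 35.6 kcal/mol in electronic energy with zero-point energy above the reactant at its lowest located minimum at ωB97M-V/def2-TZVP//B3LYP-D3(BJ)/def2-SVP in the gas phase. Enthalpy is the next stop, where the saddle point stands at a barrier of 35.4 kcal/mol in enthalpy above the reactant at its lowest located minimum at ωB97M-V/def2-TZVP//B3LYP-D3(BJ)/def2-SVP in the gas phase.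

The free energy of activation is the free energy of the transition state minus that of the starting material, the quantity that enters a rate expression. For this step the harmonic treatment gives a barrier of 36.7 kcal/mol in free energy (harmonic, 1 atm) above the reactant at its lowest located minimum at ωB97M-V/def2-TZVP//B3LYP-D3(BJ)/def2-SVP in the gas phase. Going from electronic energy to free energy (harmonic, 1 atm) at B3LYP-D3(BJ)/def2-SVP in the gas phase moves the barrier, counted from the reactant at its lowest located minimum, by 0.6 kcal/mol: the two values count as about the same. The treatment of low modes is the next choice, and it gives a barrier of 36.1 kcal/mol in free energy (low modes after Grimme, 1 atm) above the reactant at its lowest located minimum at ωB97M-V/def2-TZVP//B3LYP-D3(BJ)/def2-SVP in the gas phase. The standard state is the last choice. The harmonic treatment there comes to a barrier of 36.7 kcal/mol in free energy (harmonic, 1 M) above the reactant at its lowest located minimum at ωB97M-V/def2-TZVP//B3LYP-D3(BJ)/def2-SVP in the gas phase. With the low-mode treatment the same saddle point stands at a barrier of 36.1 kcal/mol in free energy (low modes after Grimme, 1 M) above the reactant at its lowest located minimum at ωB97M-V/def2-TZVP//B3LYP-D3(BJ)/def2-SVP in the gas phase.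

From where is all this counted? So far the zero has been the reactant at its lowest located minimum. The minimum at the reactant end of the path is a starting point of its own, and from there the calculation has a barrier of 36.3 kcal/mol in electronic energy above the minimum at the reactant end of the path at ωB97M-V/def2-TZVP//B3LYP-D3(BJ)/def2-SVP in the gas phase.

Where does the step lead? The acyclic product lies at the far end of the path.

The step shows a -10.1 kcal/mol reaction energy in electronic energy between the minima at the two ends of the path at ωB97M-V/def2-TZVP//B3LYP-D3(BJ)/def2-SVP in the gas phase.

The path shows a -10.1 kcal/mol reaction energy in electronic energy between the minima at the two ends of the path at B3LYP-D3(BJ)/def2-SVP in the gas phase.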